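The question is how high the barrier of the step `O=[C:11]1[O:9][C@@H:5]2[CH:2]=[CH:4][C@@:10]1(Cl)[C:3](C(F)F)=[CH:6]2>>O=[C:11]=[O:9].FC(F)[c:3]1[c:10](Cl)[cH:4][cH:2][cH:5][cH:6]1` stands and what its transition state looks like.

The forecaster could see the structures, the bonds that change, the level, the medium and what was asked; it could see no number of the calculation. The step drawn here, read from left to right, is a retro-Diels-Alder loss of carbon dioxide from the bicyclic adduct of a 2-pyrone and an alkyne.

The reactant as drawn is `O=[C:11]1[O:9][C@@H:5]2[CH:2]=[CH:4][C@@:10]1(Cl)[C:3](C(F)F)=[CH:6]2`. C10 carries the chlorine and is bonded to C3, C4 and C11. C5 carries O9 and is bonded to C2 and C6. C11 and O9 form the lactone bridge between C10 and C5, and C3 carries the difluoromethyl group. The drawn double bonds of the ring are C2-C4 and C3-C6. Two bonds break, C10-C11 and C5-O9. The carbons C2, C3, C4, C5, C6 and C10 end as the benzene ring of `FC(F)c1ccccc1Cl`, and C11 and O9 leave as `O=C=O`.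

The forecaster reasoned that the step should have a strong push behind it. It expected that push from three sources: release of the bicyclic frame, formation of a very stable small molecule and gain of a new benzene ring. The forecaster judged that these gains should lower the barrier. The forecaster argued that the two breaking bonds should differ. Chlorine at C10 and the adjacent diene system should stabilise partial negative or radical character developing at C10, and the straightening of C11 toward a linear dioxide should help as well. The forecaster expected C10-C11 to be the more stretched of the two. The forecaster reasoned that C5-O9 should stretch less because it was polar and its oxygen was held by the carbonyl. With both bonds clearly lengthened, the forecaster concluded that the transition state would be central.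

The calculation comes next. For the energies, barriers are counted from the minimum at the reactant end of the path; unless something else is named they are given in electronic energy with zero-point energy, in the gas phase, at ωB97M-V/def2-TZVP//B3LYP-D3(BJ)/def2-SVP. In the calculation, the path has a single stage. For the whole step it gives a -53.4 kcal/mol reaction energy in electronic energy with zero-point energy between the minima at the two ends of the path at ωB97M-V/def2-TZVP//B3LYP-D3(BJ)/def2-SVP in the gas phase. On the height of the climb, keeping the structures of the saddle point and of the minima on both sides as B3LYP-D3(BJ)/def2-SVP gave them, the barrier in electronic energy with zero-point energy above the minimum at the reactant end of the path in the gas phase is 12.3 kcal/mol at B3LYP-D3(BJ)/def2-SVP, 10.7 kcal/mol at B3LYP-D3(BJ)/def2-TZVP, 17.0 kcal/mol at M06-2X/6-311+G(d,p), 17.1 kcal/mol at M06-2X/def2-TZVP and 17.1 kcal/mol at ωB97M-V/def2-TZVP. The blind forecast of 27.0 kcal/mol for the barrier in electronic energy with zero-point energy above the minimum at the reactant end of the path at ωB97M-V/def2-TZVP//B3LYP-D3(BJ)/def2-SVP in the gas phase lies 9.9 kcal/mol over the calculated value.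

The geometry of the saddle point comes next. The carbon-carbon bond of the bridge shows a C10-C11 distance of 1.57 Å at the reactant end of the path and then a C10-C11 distance of 1.83 Å at the transition state. The forecast of 2.25 Å for C10-C11 is 0.42 Å longer than the calculated value. The carbon-oxygen bond of the bridge goes with a C5-O9 distance of 1.47 Å at the reactant end of the path and then a C5-O9 distance of 1.87 Å at the transition state. The forecast of 2.05 Å for C5-O9 is 0.18 Å longer than the calculated value. The forecast that C10-C11 would be the more stretched of the two does not hold: C5-O9 has lengthened more.

The bond orders are of Wiberg's kind, in the IAO basis and the charges are IAO charges, at B3LYP-D3(BJ)/def2-SVP. How far have the bonds changed at the saddle point? The two breaking bonds appear as C10-C11 with a bond order of 0.57 at the transition state and C5-O9 with a bond order of 0.48. Inside the leaving fragment the optimised structure has O9-C11 with a bond order of 1.41. Around the ring stand C10-C4 with a bond order of 1.10, C10-C3 with a bond order of 1.08 and C2-C5 with a bond order of 1.16. The same ring has C5-C6 with a bond order of 1.15, C4-C2 with a bond order of 1.71 and C3-C6 with a bond order of 1.68. C10-C11 stands at 34% of its change in bond order, and C5-O9 stands at 46% of its change in bond order. The two breaking bonds have made 40% of their change in bond order on average, with a synchronicity of 0.85 at the transition state. The blind forecast that the transition state would be central holds: the saddle point is central.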